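Bonds to make and break in `C[C:6]1(C)[CH:3]=[C:1](c2ccc(Br)cc2)[CH:9]=[CH:4][S:2]1>>C[C:6](C)=[CH:3]/[C:1](c1ccc(Br)cc1)=[CH:9]\[CH:4]=[S:2]`: S2-C6 breaks, and every other pair of bonded atoms in the product is already bonded in the reactant. As drawn, from left to right, this step is a six-electron ring opening of a 2H-thiopyran, in which the bond from sulfur to the saturated ring carbon breaks, to an open-chain thiocarbonyl compound with a cis middle double bond.

The reactant is a six-membered ring of one sulfur and five carbons. Going round it, S2 is bonded to C4 and C6, C4 to C9, C9 to C1, C1 to C3, and C3 to C6. The drawn double bonds of the ring are C3-C1 and C9-C4. C6 is the saturated ring carbon and carries two methyl groups, C1 carries a para-bromophenyl group, and C3, C9 and C4 each carry one hydrogen. Sulfur carries no substituent, and both molecules are neutral as drawn.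

The product is an open chain that runs S2, C4, C9, C1, C3, C6, with sulfur at one terminus and the dimethyl-bearing carbon at the other. S2 has gone from two carbon neighbours to one, C4. C6 has gone from sulfur plus three carbons to three carbons alone. On the product side S2-C4 rises to a double bond, C6-C3 rises to a double bond and C1-C9 rises to a double bond. C3-C1 drops to a single bond and C9-C4 drops to a single bond. Double and single bonds alternate along the chain from S2 to C6, and the para-bromophenyl group stands on the middle double bond, at C1.

A reaction energy is the difference between the reactant and the product, each at its lowest located minimum; electronic energies in the gas phase are used throughout; the geometries come from B3LYP-D3(BJ)/def2-SVP and stay the same at both levels. The reaction energy of this step is 13.2 kcal/mol at B3LYP/def2-SVP, 14.5 kcal/mol at B3LYP-D3(BJ)/def2-SVP; the shift is +1.3 kcal/mol. In this class, with 290 steps counted, the shift has a median of +2.7 kcal/mol, eight of ten from +1.4 kcal/mol to +4.0 kcal/mol; this step is among those counted and lies under that span. Given a further step of the class, its reaction energy at B3LYP/def2-SVP plus 2.7 kcal/mol stands for the one at B3LYP-D3(BJ)/def2-SVP, allowing 1.3 kcal/mol (how far the span above reaches from its median); the margin tells how well the one level can stand in for the other in this class, not how accurate either is. This step by the rule: 13.2 kcal/mol plus 2.7 kcal/mol comes to 15.9 kcal/mol, against 14.5 kcal/mol at B3LYP-D3(BJ)/def2-SVP, a gap of 1.4 kcal/mol, outside the margin.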